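`[N-:8]=[N+:4]=[O:9].CC(=O)O[CH:3]=[C:2](C)C`

As drawn, one carbon of the alkene, C3, carries a hydrogen and the oxygen of an acetate group, and the other alkene carbon, C2, carries two methyl groups and no hydrogen: `[N-:8]=[N+:4]=[O:9].CC(=O)O[CH:3]=[C:2](C)C>>CC(=O)O[C@H:3]1[O:9][N:4]=[N:8][C:2]1(C)C`. The step drawn here, read from left to right, is a 1,3-dipolar cycloaddition of nitrous oxide to an alkene. Nitrous oxide is drawn as a chain of three atoms, N8, N4 and O9, with a double bond on each side of the central N4. The formal negative charge stands on the terminal N8, the formal positive charge on N4, and O9 is drawn uncharged. In the alkene, the double bond C3-C2 joins the two carbons just described. The ester oxygen is bonded directly to C3, and the carbonyl carbon of the acetate group stands two bonds from C3. The acetate group and the two methyl groups carry no labels, and their bonds are the same on both sides of the arrow. Two new bonds are drawn, one at each end of the alkene: O9-C3 forms at the carbon with the acetate group, and N8-C2 forms at the carbon with the two methyl groups. In the same step, O9-N4 drops to a single bond and C3-C2 drops to a single bond. N8-N4 is drawn as a double bond on both sides of the arrow. At the saddle point, the reacting atoms form a ring of five atoms. The product holds a new five-membered ring with no formal charges, in which C3 now bears O9 and C2 now bears N8. Both barriers count from the separated molecules, at B3LYP-D3(BJ)/def2-SVP in the gas phase, with geometries and harmonic frequencies of that level; in this class two molecules meet at the saddle point. Added here is the change in zero-point energy, the energy that a molecule's vibrations keep even at absolute zero. In electronic energy 24.0 kcal/mol, with zero-point energy 24.9 kcal/mol: this reaction's correction comes to +0.9 kcal/mol. Four in five of 76 counted reactions of the class show a correction from +0.5 kcal/mol to +1.1 kcal/mol, median +0.8 kcal/mol. Adding 0.8 kcal/mol to the electronic barrier of each of these reactions gave the one with zero-point energy to within 0.3 kcal/mol in at least four cases in five: the margin to keep. This reaction's own sum, 24.8 kcal/mol, misses the computed 24.9 kcal/mol by 0.1 kcal/mol: inside the margin.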